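One bond has to be made and one has to be broken in `C/[CH:7]=[CH:1]/[CH2:2][O:4]/[CH:5]=[CH:6]/c1ccoc1>>C[C@@H:7]([CH:1]=[CH2:2])[C@@H:6](c1ccoc1)[CH:5]=[O:4]`: C6-C7 forms and O4-C2 breaks. The reactant is an open chain of six atoms, C7, C1, C2, O4, C5, C6, with a double bond at each end: C7 and C1 share one, C5 and C6 share the other. The ether oxygen O4 links the methylene carbon C2 to the alkene carbon C5. C7 bears a methyl group, and C6 bears a furan ring, a five-membered ring whose atoms take no part in the bond changes. The bond that breaks, O4-C2, is the middle bond of the chain; the bond that forms, C6-C7, joins its two ends. O4 is left with C5 as its one neighbour, so C5-O4 rises to a double bond. C2 is left with C1 as its one heavy-atom neighbour, so C2-C1 rises to a double bond. C6 takes on C7 as a new neighbour, so C6-C5 drops to a single bond, and C7 takes on C6, so C1-C7 drops to a single bond. The product `[CH2:2]=[CH:1][C@H:7](C)[C@H:6]([CH:5]=[O:4])c1ccoc1` carries an aldehyde group at C5, a terminal alkene at C1 and C2, and two adjacent stereocentres, C6 and C7. C6 holds the furan ring and the aldehyde carbon C5; C7 holds the methyl group and the alkene carbon C1. All six bond changes belong to the same step, and the methyl group, the furan ring and every hydrogen stay where they are.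

No structure was relaxed in a solvent: each number there rests on single points at the gas-phase geometries and is set against the gas phase; energies are electronic, at B3LYP-D3(BJ)/def2-SVP, the barrier counted from the minimum at the reactant end of the path; 0.5 kcal/mol or less counts as about the same. For this step the calculation gives a barrier of 23.4 kcal/mol in the gas phase. At that saddle point the reacting atoms form a ring of six atoms, a chair. For acetonitrile, the conductor-like model lowers the barrier by 0.9 kcal/mol; SMD leaves it unchanged to the tenth of a kcal/mol: the second counts as about the same as in the gas phase. For toluene, the conductor-like model lowers the barrier by 0.5 kcal/mol; SMD raises it by 0.2 kcal/mol: both count as about the same as in the gas phase. C6-C7 joins the carbon bearing the furan ring to the carbon bearing the methyl group. In the conductor-like model the barrier comes out about the same in acetonitrile and in toluene: 0.4 kcal/mol apart. C2 ends as the methylene end of the new alkene. Charges are IAO charges. The labelled atoms are C7, C1, C2, O4, C5 and C6, the six atoms of the chain as drawn, and the bonds that change at them are C6-C7, O4-C2, C5-O4, C2-C1, C6-C5 and C1-C7. At the transition state the labelled atoms bear 0.22 e more charge, signs aside, than at the reactant end of the path. In every 100 steps computed alike whose labelled atoms bear over 0.10 e more charge, signs aside, at the transition state, acetonitrile in the conductor-like model lowers the barrier in 64, raises it in 16 and leaves it about the same in 20: this step belongs to the 64 with the lower barrier; in SMD acetonitrile leaves this step's barrier about the same.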